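The question is how the reaction `COC(=O)C[N+:4](=[CH2:9])[O-:3].FC(F)(F)C(F)(F)[CH:7]=[CH2:2]>>COC(=O)C[N:4]1[CH2:9][CH2:2][C@@H:7](C(F)(F)C(F)(F)F)[O:3]1` runs along its path, where its transition state lies, how high its barrier is and what reaction energy it has.

The ring of atoms in which the bonds change has five members: C9, N4 and O3 on one side, C2 and C7 on the other. As drawn, from left to right, this step is a 1,3-dipolar cycloaddition of a nitrone to an alkene. The nitrone `[CH2:9]=[N+:4]([O-:3])CC(=O)OC` has N4 at its centre, with the formal positive charge; O3 carries the formal negative charge and is singly bonded to N4, and C9 is a methylene end doubly bonded to N4. N4 also carries the side chain, a methylene group joined to the methyl ester. The alkene `[CH2:2]=[CH:7]C(F)(F)C(F)(F)F` has its double bond between C2 and C7: C2 is the methylene end, and C7 carries one hydrogen and the pentafluoroethyl group.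

Two bonds form, C9-C2 and O3-C7. C9-N4 drops to a single bond. C2-C7 drops to a single bond. Drawn out, this gives `COC(=O)C[N:4]1[CH2:9][CH2:2][C@@H:7](C(F)(F)C(F)(F)F)[O:3]1`, a ring of five atoms in the sequence N4, C9, C2, C7, O3, with no formal charges left, the ester side chain on N4 and the pentafluoroethyl group on C7. The transition state has the endo shape, with the pentafluoroethyl group as the reference group.

The setting, unless another is named: electronic energy, B3LYP-D3(BJ)/def2-SVP, the gas phase, with a barrier measured from the complex of the two partners. For the bonds, charges are IAO charges and bond orders are Wiberg bond orders in the IAO basis.

Take the pairs C9 with C2 and O3 with C7. 24% of the way along the stretch of the path in which the bonds change, the electronic energy at B3LYP-D3(BJ)/def2-SVP in the gas phase lies 6.9 kcal/mol above the complex of the two partners; C9-C2 measures 2.53 Å (bond order 0.13), O3-C7 measures 2.39 Å (0.11).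

Where does the transition state lie? The transition state is reached at 50% of the stretch of the path in which the bonds change. How high is the climb to it? The climb comes out as a barrier of 11.2 kcal/mol at B3LYP-D3(BJ)/def2-SVP in the gas phase, in electronic energy, above the complex of the two partners. Beside it stands a barrier of 15.3 kcal/mol at ωB97M-V/def2-TZVP//B3LYP-D3(BJ)/def2-SVP in the gas phase, in electronic energy, above the complex of the two partners. How far have the bond changes come there? Judged by how far the bond changes have come at the transition state, 36% on average (under 40% early, over 60% late), the transition state is early; the per cent of the stretch says where it lies on the way, which is another measure. The path runs in one stage.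

Return to the pairs C9 with C2 and O3 with C7. 98% of the way along the stretch of the path in which the bonds change, the electronic energy at B3LYP-D3(BJ)/def2-SVP in the gas phase lies 18.1 kcal/mol below the complex of the two partners; C9-C2 measures 1.57 Å (bond order 0.96), O3-C7 measures 1.58 Å (0.86).

The path goes on beyond the point at 98% of that stretch: the energy there is still 8.9 kcal/mol above the minimum at the product end of the path. The step has a reaction energy of -27.0 kcal/mol at B3LYP-D3(BJ)/def2-SVP in the gas phase, in electronic energy, between the minima at the two ends of the path.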